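The ring of atoms in which the bonds change has six members, and the reaction has to be read before anything is said of them: `CS(=O)(=O)[C:4]([CH:1]=[CH2:7])=[CH2:6].c1coc(C[CH:8]=[O:5])n1>>CS(=O)(=O)[C:4]1=[CH:1][CH2:7][O:5][C@H:8](Cc2ncco2)[CH2:6]1`. The step drawn here, read from left to right, is a hetero-Diels-Alder reaction of a diene with a heterodienophile. What has to be known about the structures? C6, C4, C1 and C7 form a chain of four carbons, with the methylsulfonyl group on C4. C8 is the aldehyde carbon of the second molecule, O5 is its oxygen, and a methylene link joins C8 to the oxazole ring. C6-C8 is a new bond and C7-O5 is a new bond, so a six-membered ring with one oxygen closes. C4-C1 rises to a double bond, C6-C4 drops to a single bond, C1-C7 drops to a single bond and C8-O5 drops to a single bond. The transition state of this path is endo.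

A sceptic now wants one number, and has to ask what that number is. How high is the barrier? From which starting point is it counted? Does its value stay put when the level of theory changes?

A height needs its terms fixed: energies are given in electronic energy at ωB97M-V/def2-TZVP//B3LYP-D3(BJ)/def2-SVP in the gas phase and a barrier is counted from the separated molecules, unless something else is named. The saddle point has a barrier that comes to 20.4 kcal/mol in electronic energy above the separated molecules at ωB97M-V/def2-TZVP//B3LYP-D3(BJ)/def2-SVP in the gas phase.

Is the separated pair the right starting point to trust? The two partners also form a complex, and that minimum is a starting point of its own. Counted from there, the same saddle point has a barrier that comes to 26.6 kcal/mol in electronic energy above the complex of the two partners at ωB97M-V/def2-TZVP//B3LYP-D3(BJ)/def2-SVP in the gas phase. How far apart do the two zeros lie at the level of the geometries? Counted from the complex of the two partners the barrier in electronic energy at B3LYP-D3(BJ)/def2-SVP in the gas phase is 9.7 kcal/mol higher than counted from the separated molecules. One caution: in a basis of this size each partner borrows the other's basis functions once the two are close, which lowers the complex and the transition state by a few kcal/mol against the separated molecules (basis-set superposition).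

The level of theory is the next thing to question. What happens when the geometries stay as they are and only the method for the energy is exchanged? With the saddle point and the minima on both sides kept as optimised at B3LYP-D3(BJ)/def2-SVP, the barrier in electronic energy above the separated molecules in the gas phase comes to 13.0 kcal/mol at B3LYP-D3(BJ)/def2-SVP, 15.7 kcal/mol at M06-2X/6-31G(d), 20.0 kcal/mol at M06-2X/def2-TZVP, 15.8 kcal/mol at PBE0-D3(BJ)/def2-TZVP and 20.4 kcal/mol at ωB97M-V/def2-TZVP. What shift does each of three levels bring against the level of the geometry? In the first comparison, set against B3LYP-D3(BJ)/def2-SVP, M06-2X/6-31G(d)//B3LYP-D3(BJ)/def2-SVP raises the barrier, counted from the separated molecules, by 2.7 kcal/mol; both barriers are in electronic energy in the gas phase. In the second, set against B3LYP-D3(BJ)/def2-SVP, M06-2X/def2-TZVP//B3LYP-D3(BJ)/def2-SVP raises the barrier, counted from the separated molecules, by 7.0 kcal/mol; both barriers are in electronic energy in the gas phase. In the third, set against B3LYP-D3(BJ)/def2-SVP, PBE0-D3(BJ)/def2-TZVP//B3LYP-D3(BJ)/def2-SVP raises the barrier, counted from the separated molecules, by 2.8 kcal/mol; both barriers are in electronic energy in the gas phase.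

Where does the path end, once the ring has closed? The step has a -26.4 kcal/mol reaction energy in electronic energy between the minima at the two ends of the path at ωB97M-V/def2-TZVP//B3LYP-D3(BJ)/def2-SVP in the gas phase. The path shows a -21.8 kcal/mol reaction energy in electronic energy between the minima at the two ends of the path at B3LYP-D3(BJ)/def2-SVP in the gas phase.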